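`C[Si](C)(C)OC/[CH:6]=[O+:7]/[BH3-:9]`

Bonds to make and break: H9-C6 and B9-H9, on this drawing: `C[Si](C)(C)OC/[CH:6]=[O+:7]/[BH3-:9]>>C[Si](C)(C)OC[CH2:6][O:7][BH2:9]`. The step drawn here, read from left to right, is a hydride shift from boron to carbon in the Lewis adduct of a borane and a carbonyl compound. The left side is one molecule: an aldehyde with a trimethylsilyloxy group on the carbon next to the carbonyl, and a borane held through B9 on the carbonyl oxygen O7. C6 is the carbonyl carbon, double-bonded to O7. As drawn, O7 carries a formal positive charge and B9 a formal negative charge. B9 holds three hydrogens, and H9 is one of them. The right side is also one molecule: an alkoxyborane, the monosilyl ether of ethylene glycol with the boryl group on its other oxygen. H9-C6 is the new bond, and C6 is now a methylene carbon. B9-H9 is lost, leaving B9 with two hydrogens. C6-O7 drops to a single bond. O7 and B9 are both neutral as drawn on this side, with O7 an alkoxy oxygen between C6 and B9. The two reaction energies told here are taken between the reactant and the product, each at its lowest located minimum, as the product side's energy less the reactant side's; energies, geometries and harmonic frequencies alike come from B3LYP-D3(BJ)/def2-SVP, gas phase; throughout this class one molecule becomes another. A correction of +3.1 kcal/mol leads from this step's reaction energy of -39.3 kcal/mol in electronic energy to -36.2 kcal/mol with zero-point energy. Every vibration keeps some energy even at absolute zero, its zero-point energy; no molecule is gained or lost here, so the correction reflects stiffer or softer vibrations, not more or fewer of them. Over 14,077 computed steps of every class in which one molecule becomes another (up to 26 non-hydrogen atoms), the median correction is 0.0 kcal/mol, four in five from -0.9 kcal/mol to +1.8 kcal/mol; without a class to go by, the estimate is the electronic reaction energy itself, give or take 1.8 kcal/mol. Counting this class alone, 253 steps give a median correction of +2.6 kcal/mol, four in five between +2.1 kcal/mol and +2.8 kcal/mol; this step lies over that range. Knowing the class sharpens the estimate: add 2.6 kcal/mol to the electronic reaction energy of a further step to reach the one with zero-point energy, margin 0.5 kcal/mol, that range's farthest reach from its median; a margin here is on the correction alone, not on the reaction energy's own accuracy. On this step the coarser rule adds nothing: -39.3 kcal/mol against -36.2 kcal/mol computed, 3.1 kcal/mol apart, outside the coarser rule's margin of 1.8 kcal/mol. With the class known, -39.3 kcal/mol plus 2.6 kcal/mol comes to -36.7 kcal/mol, which leaves 0.5 kcal/mol to the computed -36.2 kcal/mol, inside the class's margin of 0.5 kcal/mol; here the class's rule comes nearer; a step beyond the end of the class's range that lies nearer the median can still lie inside the class's margin, which is that range's longer side.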